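`C[c:5]1[n:8][n:3][n:2](-c2cccc(-c3ccccc3F)c2)[n:7]1`

A methyl group sits on the ring carbon C5, and a phenyl ring sits on N2, itself carrying a second, fluorine-bearing ring. N3, N7 and N8 carry no substituent. The ring is five-membered, with one carbon and four nitrogens.

The step as drawn is `C[c:5]1[n:8][n:3][n:2](-c2cccc(-c3ccccc3F)c2)[n:7]1>>C[C:5]#[N+:7][N-:2]c1cccc(-c2ccccc2F)c1.[N:8]#[N:3]`. The step drawn here, read from left to right, is a loss of dinitrogen from a 2,5-disubstituted tetrazole to a nitrile imine.

Two bonds break, C5-N8 and N2-N3. In the drawn products C5 and N7 share a triple bond, and so do N3 and N8.

Which of the two breaking bonds should give way first? The forecaster reasoned that a nitrogen-nitrogen bond in such a ring would be weaker than a carbon-nitrogen bond. It reasoned that the aryl group on N2 could take up the developing negative character, while the methyl group on C5 could offer no such help. So N2-N3 should lengthen first, with C5-N8 following. All of this was expected to happen in one motion, through a single transition state and with no intermediate.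

The forecaster expected the step to cost energy on the electronic surface, and it reasoned that this would push the transition state toward the product side. It reasoned that breaking up such a ring would need forcing conditions, and it drew its figure for the barrier from that.

For the numbers from here on, barriers are counted from the minimum at the reactant end of the path; unless something else is named they are given in electronic energy, in the gas phase, at B3LYP-D3(BJ)/def2-SVP. Alongside them, by bond order is meant the Wiberg bond order in the IAO basis.

On the way up, attention goes to C5-N8 and N2-N3: 25% into the stretch of the path in which the bonds change, the electronic energy at B3LYP-D3(BJ)/def2-SVP in the gas phase stands at 27.1 kcal/mol above the minimum at the reactant end of the path; C5-N8 is 1.40 Å long (bond order 1.14), N2-N3 is 1.81 Å long (0.74).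

In what sequence do these two bonds change? N2-N3 reaches half of its change at 31% of the stretch of the path in which the bonds change, and C5-N8 reaches half of its change at 54% of that stretch. The blind forecast that N2-N3 would change before C5-N8 along the path holds: along the path N2-N3 changes before C5-N8.

As for the shape of the path, the forecast that the path would run in one stage holds: along the path the bonds change in one stage.

Where does the transition state lie? The transition state comes at 60% of the stretch of the path in which the bonds change. The blind forecast that the transition state would be late holds: judged by how far the bond changes have come, the transition state is late.

How high is it? The calculation finds a barrier in electronic energy above the minimum at the reactant end of the path at B3LYP-D3(BJ)/def2-SVP in the gas phase that comes to 39.4 kcal/mol. Right beside it stands a barrier in electronic energy above the minimum at the reactant end of the path at ωB97M-V/def2-TZVP//B3LYP-D3(BJ)/def2-SVP in the gas phase that comes to 46.9 kcal/mol. On the height of the climb, the blind forecast of 43.0 kcal/mol for the barrier in electronic energy above the minimum at the reactant end of the path at B3LYP-D3(BJ)/def2-SVP in the gas phase lies 3.6 kcal/mol over the calculated value.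

Past the transition state, the atoms to watch remain C5, N8, N2 and N3: 99% into the stretch of the path in which the bonds change, the electronic energy at B3LYP-D3(BJ)/def2-SVP in the gas phase stands at 26.6 kcal/mol above the minimum at the reactant end of the path; C5-N8 is 2.44 Å long (bond order 0.07), N2-N3 is 2.50 Å long (0.07).

At 99% of that stretch the path is not yet at its end: the energy there lies 8.0 kcal/mol above the minimum at the product end of the path. The calculation gives an 18.6 kcal/mol reaction energy in electronic energy between the minima at the two ends of the path at B3LYP-D3(BJ)/def2-SVP in the gas phase.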